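Here is the step as drawn: `Clc1ccc([N:4]=[N+:3]=[N-:5])cc1.C=CC(=O)[CH:2]=[CH2:9]>>C=CC(=O)[C@H:2]1[N:4](c2ccc(Cl)cc2)[N:3]=[N:5][CH2:9]1`. On the azide, N4 carries the chlorophenyl ring, N3 sits in the middle and N5 is the free end. On the ketone, C2 carries the carbonyl group and C9 is a bare methylene end, while the carbonyl carbon also carries a second vinyl group. N4-C2 and N5-C9 are the two new bonds, and they close a five-membered ring. As drawn, from left to right, this step is a 1,3-dipolar cycloaddition of an azide to an alkene. The path here is the s-cis one: the oxygen of the non-reacting carbonyl group lies on the same side of its bond to C2 as the double bond C2-C9.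

The forecaster reasoned that the dipole would have to bend. It reasoned that the alkene would lose its conjugation with the ketone as C2 becomes tetrahedral. The chloro group should weaken the azide slightly as a dipole. The forecaster concluded that this addition would not be fast. For the whole step, the forecaster reasoned that one pi bond of the alkene and one of the azide would turn into two new single bonds, so it should release energy. Lost conjugation of the ketone with that alkene should temper the gain, while the second vinyl group should keep its own.

For the numbers that follow, here the level is ωB97M-V/def2-TZVP//B3LYP-D3(BJ)/def2-SVP in the gas phase, energies are told in electronic energy and a barrier is measured from the separated molecules, save where something else is named. The calculation finds a 15.5 kcal/mol barrier at ωB97M-V/def2-TZVP//B3LYP-D3(BJ)/def2-SVP in the gas phase, in electronic energy, above the separated molecules. The blind forecast of 20.5 kcal/mol for the barrier in electronic energy above the separated molecules at ωB97M-V/def2-TZVP//B3LYP-D3(BJ)/def2-SVP in the gas phase came out 5.0 kcal/mol too high.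

Now the other kinds of energy for the same saddle point. Zero-point energy is the vibrational energy that a molecule keeps even at absolute zero. With that term in, the barrier stands as a 16.6 kcal/mol barrier at ωB97M-V/def2-TZVP//B3LYP-D3(BJ)/def2-SVP in the gas phase, in electronic energy with zero-point energy, above the separated molecules. Enthalpy comes next, with a 16.0 kcal/mol barrier at ωB97M-V/def2-TZVP//B3LYP-D3(BJ)/def2-SVP in the gas phase, in enthalpy, above the separated molecules. Free energy gives a 29.4 kcal/mol barrier at ωB97M-V/def2-TZVP//B3LYP-D3(BJ)/def2-SVP in the gas phase, in free energy (harmonic, 1 atm), above the separated molecules. The treatment of low modes gives a 30.4 kcal/mol barrier at ωB97M-V/def2-TZVP//B3LYP-D3(BJ)/def2-SVP in the gas phase, in free energy (low modes after Grimme, 1 atm), above the separated molecules. Changing the standard state shows a 27.6 kcal/mol barrier at ωB97M-V/def2-TZVP//B3LYP-D3(BJ)/def2-SVP in the gas phase, in free energy (harmonic, 1 M), above the separated molecules and a 28.5 kcal/mol barrier at ωB97M-V/def2-TZVP//B3LYP-D3(BJ)/def2-SVP in the gas phase, in free energy (low modes after Grimme, 1 M), above the separated molecules.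

So far every count has started from the separated molecules. A second starting point comes next. That start gives a 22.7 kcal/mol barrier at ωB97M-V/def2-TZVP//B3LYP-D3(BJ)/def2-SVP in the gas phase, in electronic energy, above the complex of the two partners. Its free-energy counterpart is a 25.0 kcal/mol barrier at ωB97M-V/def2-TZVP//B3LYP-D3(BJ)/def2-SVP in the gas phase, in free energy (harmonic, 1 atm), above the complex of the two partners.

Last comes where the step leads. The step shows a -30.5 kcal/mol reaction energy at ωB97M-V/def2-TZVP//B3LYP-D3(BJ)/def2-SVP in the gas phase, in electronic energy, between the separate, relaxed molecules of the two sides. It also shows a -20.9 kcal/mol reaction energy at ωB97M-V/def2-TZVP//B3LYP-D3(BJ)/def2-SVP in the gas phase, in electronic energy, between the minima at the two ends of the path. The geometry method alone shows a -15.5 kcal/mol reaction energy at B3LYP-D3(BJ)/def2-SVP in the gas phase, in electronic energy, between the minima at the two ends of the path. The blind forecast of -22.0 kcal/mol for the reaction energy in electronic energy between the separate, relaxed molecules of the two sides at ωB97M-V/def2-TZVP//B3LYP-D3(BJ)/def2-SVP in the gas phase came out 8.5 kcal/mol too high.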